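`CC(C)O[C:4](=[O:9])[CH:6]=[C:1]=[O:8].C[C:10](CC(F)(F)F)=[O:3]>>CC(C)O[C:4]1=[CH:6][C:1](=[O:8])[O:3][C@@:10](C)(CC(F)(F)F)[O:9]1`

`CC(C)O[C:4](=[O:9])[CH:6]=[C:1]=[O:8].C[C:10](CF)=[O:3]>>CC(C)O[C:4]1=[CH:6][C:1](=[O:8])[O:3][C@:10](C)(CF)[O:9]1`

Taken from left to right as drawn, the one reaction is a [4+2] cycloaddition of an alpha-oxoketene with a carbonyl compound to a 1,3-dioxin-4-one and so is the other.

The trifluoromethyl member and the fluoro member have the same ketene on the left-hand side. It is an isopropyl ester whose carbonyl carbon C4, double-bonded to O9, is joined through C6 to the ketene carbon C1, and C1 carries O8. Beside the ketene stands a ketone in each case, with carbonyl carbon C10 double-bonded to O3. C10 bears a methyl group and a methylene carbon.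

Each right-hand side is one molecule, and it holds a six-membered ring. That ring runs C4, C6, C1, O3, C10, O9 and closes back to C4. Two bonds are new on the right-hand side, for both members alike: O9-C10 forms and C1-O3 forms. No pair of bonded atoms comes apart entirely. C10-O3 drops to a single bond, O9-C4 drops to a single bond, C6-C1 drops to a single bond, and C4-C6 rises to a double bond.

The one group that differs stands on the methylene carbon: the trifluoromethyl member has a trifluoromethyl group there, and the fluoro member has a fluorine atom. On the left-hand side that methylene carbon is next to the carbonyl carbon C10. On the right-hand side it is next to the ring carbon C10. The methylene carbon itself has no bond that changes.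

Only the level changes; the reaction energies stay electronic and in the gas phase; which member has the lower, that is the more negative, reaction energy is said only for differences above 1.0 kcal/mol; the same structures, those optimised at B3LYP-D3(BJ)/def2-SVP, are used at both levels; one definition serves both members: right-hand side less left-hand side, taken between the separate, relaxed molecules of the two sides.

At M06-2X/def2-TZVP the trifluoromethyl member shows a reaction energy of -17.4 kcal/mol, the fluoro member one of -18.8 kcal/mol, so that the fluoro member lies 1.4 kcal/mol lower.

The reaction energies at ωB97M-V/def2-TZVP are -16.3 kcal/mol (the trifluoromethyl member) and -17.1 kcal/mol (the fluoro member); the two differ by 0.8 kcal/mol: too close to call.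

Run the fluoro member's reaction forwards and the trifluoromethyl member's backwards, on paper: the energy of that exchange is the fluoro member's reaction energy less the trifluoromethyl member's.

From M06-2X/def2-TZVP to ωB97M-V/def2-TZVP, +1.1 kcal/mol is the shift of the trifluoromethyl member's reaction energy and +1.7 kcal/mol that of the fluoro member's; that takes the difference from -1.4 kcal/mol to -0.8 kcal/mol: a change of 0.6 kcal/mol.

In this class, where 824 pairs of 468 reactions are counted, by size, reaction energies shift by 1.9 kcal/mol in the median and differences change by 0.3 kcal/mol; eight in ten differences change by no more than 0.5 kcal/mol; of 567 pairs with a lower member at M06-2X/def2-TZVP, that member is still the lower at ωB97M-V/def2-TZVP in 527, the other one in none, and the call is too close in 40; this pair was itself counted.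

Given a further pair from this class, the difference at M06-2X/def2-TZVP is kept as the estimate at ωB97M-V/def2-TZVP, with 0.5 kcal/mol either way covering eight cases out of ten; the ranking is kept in 527 of 567 ranked pairs; one reaction energy alone shifts by 1.9 kcal/mol in the median, at least double the 0.3 kcal/mol of a difference; agreement between the two settings is counted; the accuracy of either level is a separate matter.

Carried over unchanged, this pair's difference would be off by 0.6 kcal/mol, outside the 0.5 kcal/mol allowed; and a ranking is possible at M06-2X/def2-TZVP (the fluoro member lower) but not at ωB97M-V/def2-TZVP.

How often such an estimate holds was counted on some computed cases of the class; for further cases it may hold less often.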